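A: The forecaster could see the structures, the bonds that change, the level, the medium and what was asked. It could see no number from the calculation, so its picture had to come from the drawing alone.

B: Then let us have the drawing.

A: The reaction as drawn is `CC[C:1](CC)([CH2:4]C(C)=O)[Se@@:9](C)=[O:6]>>CC[C:1](CC)=[CH:4]C(C)=O.C[Se:9][OH:6]`.

B: Read it for me, atom by atom.

A: C1 carries two ethyl groups and the selenium atom Se9. Its neighbour C4 carries H4 and an acetyl group. Se9 also holds a methyl group and the oxygen O6. H4-O6 forms, H4-C4 breaks, C1-Se9 breaks, Se9-O6 drops to a single bond, and C4-C1 rises to a double bond. Two molecules leave the step: `CCC(=CC(C)=O)CC` and `C[Se]O`.

A: As drawn, from left to right, this step is a selenoxide syn elimination.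

B: Which shape of the transition state are we looking at?

A: The one with the acetyl carbonyl group s-cis to the forming C4-C1 double bond. Now to the forecast. The forecaster reasoned that loss of selenium would leave a well-stabilised centre at the fully substituted C1. It expected C1-Se9 to stretch strongly as C1 became partly planar.

B: And the hydrogen?

A: The forecaster thought H4 would transfer readily from its place next to the ketone. It pictured H4 somewhat closer to O6 than to C4 at the saddle point.

B: What did it make of the height of the barrier?

A: The forecaster argued that developing conjugation with the carbonyl should stabilise the transition state. It concluded with one value for the barrier in the gas phase.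

B: And the overall look of the saddle point?

A: The forecaster pictured the hydrogen transfer and the new double bond as only partly made there, and it concluded that the transition state would be central.

B: Now the calculation. Is there a true saddle point?

A: The optimised structure has a single imaginary frequency of 861i cm-1.

B: Which bonds carry that motion?

A: H4-O6 makes up 54% of the stretching of the three forming and breaking bonds in the imaginary mode, H4-C4 makes up 46% of the stretching of the three forming and breaking bonds in the imaginary mode and C1-Se9 makes up 0% of the stretching of the three forming and breaking bonds in the imaginary mode.

B: Take the selenium bond next. How long does it get?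

A: The path opens with C1-Se9 at 2.08 Å at the reactant end of the path and reaches C1-Se9 at 2.41 Å at the transition state. The forecast of 2.45 Å for C1-Se9 was 0.04 Å too long, which counts as a hit.

B: And the two bonds to the moving hydrogen?

A: The carbon side begins with H4-C4 at 1.11 Å at the reactant end of the path. The saddle point has H4-C4 at 1.31 Å at the transition state and H4-O6 at 1.31 Å. The forecast of 1.25 Å for H4-O6 was 0.06 Å too short, which counts as a hit. The oxygen side ends with H4-O6 at 0.97 Å at the product end of the path.

B: Lengths aside, how far have the bonds come?

A: Here charges are IAO charges and bond orders are Wiberg bond orders in the IAO basis, at B3LYP-D3(BJ)/def2-SVP. The saddle point carries H4-O6 with a bond order of 0.38 at the transition state, H4-C4 with a bond order of 0.49 and C1-Se9 with a bond order of 0.51. The bond order of H4-C4 at the transition state, 0.49, and that of C1-Se9, 0.51, are about the same. Between the two carbons the structure has C4-C1 with a bond order of 1.19 at the transition state.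

B: And as progress along the path?

A: H4-O6 has covered 43% of the way to its product bond order, H4-C4 has covered 46% of the way to its product bond order and C1-Se9 has covered 34% of the way to its product bond order. The three forming and breaking bonds have made 41% of their change in bond order on average, and the structure has a synchronicity of 0.91 at the transition state. The blind forecast that the transition state would be central holds: the transition state is central.

B: What do the atoms at the centre of the transfer carry?

A: The reactant end shows Se9 with a charge of 1.03 e at the reactant end of the path and O6 with a charge of -0.87 e. The saddle point shows Se9 with a charge of 0.76 e at the transition state and O6 with a charge of -0.73 e.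

B: And the hydrogen itself?

A: It begins as H4 with a charge of 0.16 e at the reactant end of the path and appears as H4 with a charge of 0.24 e at the transition state.

B: The two carbons?

A: For the first of them the path opens with C1 with a charge of -0.06 e at the reactant end of the path and reaches C1 with a charge of 0.05 e at the transition state. For the second it opens with C4 with a charge of -0.31 e at the reactant end of the path and reaches C4 with a charge of -0.35 e at the transition state.

B: That leaves the energies. What is the convention?

A: Unless something else is named, an energy here is an electronic energy at ωB97M-V/def2-TZVP on geometries from B3LYP-D3(BJ)/def2-SVP in the gas phase and a barrier is counted from the reactant at its lowest located minimum.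

B: How do the two ends of the step compare?

A: Across the step the calculation has a reaction energy that comes to -1.8 kcal/mol in electronic energy between the separate, relaxed molecules of the two sides at ωB97M-V/def2-TZVP//B3LYP-D3(BJ)/def2-SVP in the gas phase.

B: And how high is the barrier between them?

A: The barrier in electronic energy above the reactant at its lowest located minimum in the gas phase, always with the saddle point and the minima on both sides as optimised at B3LYP-D3(BJ)/def2-SVP, comes to 11.8 kcal/mol at B3LYP-D3(BJ)/def2-SVP, 12.4 kcal/mol at B3LYP/6-31G(d), 12.3 kcal/mol at PBE0-D3(BJ)/def2-SVP, 13.8 kcal/mol at PBE0-D3(BJ)/def2-TZVP and 18.2 kcal/mol at ωB97M-V/def2-TZVP. The blind forecast of 17.0 kcal/mol for the barrier in electronic energy above the reactant at its lowest located minimum at ωB97M-V/def2-TZVP//B3LYP-D3(BJ)/def2-SVP in the gas phase was 1.2 kcal/mol too low, which counts as a hit.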